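The bonds to make and break are read from the labelled reaction `[N+](c1c(Sc2cc(C)cc(C)c2)c2ccccc2n[c:4]1[O-:1])(=O)[O-].[CH3:7][Br:3]>>[c:4]1(c([N+](=O)[O-])c(c2c(n1)cccc2)Sc1cc(C)cc(C)c1)[O:1][CH3:7].[Br-:3]`: O1-C7 forms and C7-Br3 breaks. What happens here is an SN2 attack on an alkyl halide by an aryloxide.

The ring system of the substrate consists of two fused six-membered rings. O1 bears a formal negative charge and is bonded to C4, a ring carbon. C4 has two ring neighbours: the ring nitrogen and a carbon that bears the nitro group. The carbon beyond that one bears a sulfur atom, which links the ring system to a dimethylphenyl group. In the bromomethane, C7 is a methyl carbon, with three hydrogens and Br3 as its substituents. In the product, O1 bears the methyl group and no formal charge, and Br3 is a bromide anion.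

These structures raise several questions. How long are O1-C7 and C7-Br3 at the transition state, and what are their bond orders? Does C4-O1, drawn as a single bond on both sides, show any change in its computed bond order? Which partner gives up electrons? How high is the barrier?

The transition state shows 1.99 Å for O1-C7 and 2.41 Å for C7-Br3 in the transition structure. The neighbouring structures carry C7-Br3 measuring 1.96 Å at the path's start and O1-C7 measuring 1.46 Å at the path's product end.

Two further measures describe the saddle point: charges and Wiberg bond orders come from GFN2-xTB. The computed structure has O1-C7 with a bond order of 0.32 in the transition state and C7-Br3 with a bond order of 0.58, beside C4-O1 with a bond order of 1.41.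

Now the electrons, and which partner supplies them. The substrate has given up charge at the transition state, and the bromomethane has taken up charge at the transition state.

The height of the step comes next. OrbMol v2 (a neural network potential) yielded both energies and geometries. The scale is gas-phase electronic energy, from the partners' complex, unless said otherwise. The calculation returns a barrier that comes to 16.0 kcal/mol. The path was followed from one starting conformer. The potential imitates ωB97M-V/def2-TZVPD.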